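`C=[CH:9][O:3][C:1](O)(O)[O:5]C`

A ring of four reacting atoms, C1, O3, C9 and O5, holds the bond changes at the saddle point of the step `C=[CH:9][O:3][C:1](O)(O)[O:5]C>>O[C:1](O)=[O:3].C=[CH:9][O:5]C`. A class here gathers steps in which the same bonds change; in this step a carbon-oxygen bond forms, two carbon-oxygen bonds break and a carbon-oxygen single bond becomes a double bond; its fellow members are steps that start from one molecule, from two public data sets, recomputed here. The sorting looks at the changing bonds and at which of them share an atom, at nothing beyond in the molecule; the members hold up to 10 non-hydrogen atoms. The reactant `C=[CH:9][O:3][C:1](O)(O)[O:5]C` is built around C1, a saturated carbon that carries four oxygen atoms. Two of these are hydroxyl oxygens. The third, O3, links C1 to C9, the inner carbon of a vinyl group; C9 bears one hydrogen and a double bond to a terminal methylene carbon. The fourth, O5, links C1 to a methyl group. Four bonds change among the reacting atoms. C9-O5 forms between the vinyl carbon and the methoxy oxygen. C9-O3 breaks, which parts the vinyl group from O3. C1-O5 breaks, which parts the methoxy oxygen from the central carbon. C1-O3 rises to a double bond. One molecule gives two: carbonic acid `[O:3]=[C:1](O)O` and methyl vinyl ether `C=[CH:9][O:5]C`. New in carbonic acid is the carbonyl group, in which O3 bears C1 alone and C1 bears three oxygens. New in the ether is the C9-O5 bond, through which O5 now bears the vinyl carbon and the methyl group. Measured from the minimum at the reactant end of the path, the two barriers share one level, B3LYP-D3(BJ)/def2-SVP, which also gave geometries and harmonic frequencies; the gas counts as ideal, 1 atm, 298.15 K; in this class one molecule passes through the saddle point. From electronic to Gibbs free energy a barrier adds three changes: zero-point energy, thermal enthalpy, and entropy times minus the temperature. A correction of -2.9 kcal/mol leads from this step's barrier of 57.2 kcal/mol in electronic energy to 54.3 kcal/mol in free energy. -0.6 kcal/mol is the entropy term by itself: translation and nearly all rotation of the single molecule carry through to the saddle point unchanged. 110 steps of the class are counted: their median correction is -2.1 kcal/mol, and four of five run from -3.4 kcal/mol to -0.9 kcal/mol; this step's correction lies inside that range. With 2.1 kcal/mol taken off, the electronic barrier met the barrier in free energy within 1.3 kcal/mol in at least four of five counted steps; the same serves for a further step of the class. The rule's answer for this step is 55.1 kcal/mol, the calculated barrier 54.3 kcal/mol; they part by 0.8 kcal/mol: inside the margin.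

How often such an estimate holds was counted on some computed cases of the class; for further cases it may hold less often.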